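`Cc1ccc(C(=O)[N:2]=[S@@:9](C)[CH2:3][CH3:8])cc1`

The sulfur atom S9 carries a methyl group, an ethyl group bound through C3, and the nitrogen N2, drawn with a double bond to sulfur. N2 bears an acyl group, a benzoyl unit with a methyl group at the para position of its ring. The terminal carbon of the ethyl group is C8, and one of its hydrogens is named H8. The reaction as drawn is `Cc1ccc(C(=O)[N:2]=[S@@:9](C)[CH2:3][CH3:8])cc1>>[CH2:8]=[CH2:3].Cc1ccc(C(=O)[NH:2][S:9]C)cc1`. As drawn, from left to right, this step is a syn elimination of a sulfilimine over five centres, the nitrogen taking the beta hydrogen, giving an alkene and a sulfenamide. H8-N2 forms, while H8-C8 and C3-S9 break, N2-S9 drops to a single bond, and C8-C3 rises to a double bond.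

How high is this climb? The forecaster reasoned that the acyl group would make N2 a weaker base. It reasoned that a sulfilimine nitrogen would still be a stronger base than a sulfoxide oxygen, and that the barrier should sit below that of the matching sulfoxide elimination. It expected the primary hydrogens on C8 and the unsubstituted ethylene to keep the barrier from being lower. The forecaster argued that the new N-H bond and the pi bond of ethylene would roughly compensate the carbon-sulfur bond. It expected the loss of the ylide stabilization to leave the electronic balance uphill.

Barriers are counted from the reactant at its lowest located minimum; unless something else is named they are given in electronic energy, in the gas phase, at ωB97M-V/def2-TZVP//B3LYP-D3(BJ)/def2-SVP. The calculation finds a barrier in electronic energy above the reactant at its lowest located minimum at ωB97M-V/def2-TZVP//B3LYP-D3(BJ)/def2-SVP in the gas phase that comes to 35.5 kcal/mol. The blind forecast of 27.0 kcal/mol for the barrier in electronic energy above the reactant at its lowest located minimum at ωB97M-V/def2-TZVP//B3LYP-D3(BJ)/def2-SVP in the gas phase came out 8.5 kcal/mol too low.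

The bare electronic energy opens a sequence of kinds of energy. Zero-point energy is the vibrational energy that a molecule keeps even in its lowest vibrational state. With that term included, the saddle point shows a barrier in electronic energy with zero-point energy above the reactant at its lowest located minimum at ωB97M-V/def2-TZVP//B3LYP-D3(BJ)/def2-SVP in the gas phase that comes to 31.7 kcal/mol. Going from electronic energy to electronic energy with zero-point energy at B3LYP-D3(BJ)/def2-SVP in the gas phase lowers the barrier, counted from the reactant at its lowest located minimum, by 3.8 kcal/mol. Enthalpy comes next, as a barrier in enthalpy above the reactant at its lowest located minimum at ωB97M-V/def2-TZVP//B3LYP-D3(BJ)/def2-SVP in the gas phase that comes to 31.5 kcal/mol. Going from electronic energy to enthalpy at B3LYP-D3(BJ)/def2-SVP in the gas phase lowers the barrier, counted from the reactant at its lowest located minimum, by 4.0 kcal/mol. For free energy with the harmonic treatment, the calculation has a barrier in free energy (harmonic, 1 atm) above the reactant at its lowest located minimum at ωB97M-V/def2-TZVP//B3LYP-D3(BJ)/def2-SVP in the gas phase that comes to 32.3 kcal/mol. Under the low-mode treatment after Grimme, the figure is a barrier in free energy (low modes after Grimme, 1 atm) above the reactant at its lowest located minimum at ωB97M-V/def2-TZVP//B3LYP-D3(BJ)/def2-SVP in the gas phase that comes to 32.1 kcal/mol. The standard state is the last setting, and it gives a barrier in free energy (harmonic, 1 M) above the reactant at its lowest located minimum at ωB97M-V/def2-TZVP//B3LYP-D3(BJ)/def2-SVP in the gas phase that comes to 32.3 kcal/mol and, with those low modes, a barrier in free energy (low modes after Grimme, 1 M) above the reactant at its lowest located minimum at ωB97M-V/def2-TZVP//B3LYP-D3(BJ)/def2-SVP in the gas phase that comes to 32.1 kcal/mol.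

Returning to electronic energy, the count can start from a second point. The minimum at the reactant end of the path is a starting point of its own, and from it the calculation has a barrier in electronic energy above the minimum at the reactant end of the path at ωB97M-V/def2-TZVP//B3LYP-D3(BJ)/def2-SVP in the gas phase that comes to 35.0 kcal/mol.

The path closes with a reaction energy of 0.7 kcal/mol in electronic energy between the minima at the two ends of the path at ωB97M-V/def2-TZVP//B3LYP-D3(BJ)/def2-SVP in the gas phase. The path also has a reaction energy of -5.1 kcal/mol in electronic energy between the minima at the two ends of the path at B3LYP-D3(BJ)/def2-SVP in the gas phase. The products show a reaction energy of 5.5 kcal/mol in electronic energy between the separate, relaxed molecules of the two sides at ωB97M-V/def2-TZVP//B3LYP-D3(BJ)/def2-SVP in the gas phase. Concerning the balance of the two sides, the blind forecast of 8.0 kcal/mol for the reaction energy in electronic energy between the separate, relaxed molecules of the two sides at ωB97M-V/def2-TZVP//B3LYP-D3(BJ)/def2-SVP in the gas phase came out 2.5 kcal/mol too high.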